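`COc1cccc([C@H:7]2[CH2:3][C:1](=O)[CH2:5]2)c1`

What happens to the bonds when this aryl-substituted cyclobutanone splits into two fragments, and how high is the barrier of that step? C1 is the carbonyl carbon and bears the ketone oxygen, C3 and C5 are the methylene groups on either side of it, and C7 bears one hydrogen and the aryl ring, whose methoxy group stands meta to the point of attachment. The reaction as drawn is `COc1cccc([C@H:7]2[CH2:3][C:1](=O)[CH2:5]2)c1>>COc1cccc([CH:7]=[CH2:5])c1.O=[C:1]=[CH2:3]`.

The reactant `COc1cccc([CH:7]2[CH2:3][C:1](=O)[CH2:5]2)c1` holds a four-membered ring made of carbon atoms alone, with the ketone at one corner and the aryl ring at the corner across from it. C3 and C5 each link C1 to C7, so the ring runs C1, C3, C7, C5 and back to C1.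

Now the products. C7 and C5 end up in the vinyl group of `[CH2:5]=[CH:7]c1cccc(OC)c1`, with the aryl ring still on C7. C1 and C3 end up in the ketene `[CH2:3]=[C:1]=O`, with the oxygen still on C1. C3-C7 and C5-C1 each join atoms that end up in different fragments, so both break, and these two bonds share no atom. C3-C1 and C7-C5 each stay within one fragment, and each rises to a double bond.

A count of neighbours at each atom says the same thing. C1 goes from C3 and C5 to C3 alone. C3 goes from C1 and C7 to C1 alone. C5 goes from C1 and C7 to C7 alone. C7 keeps C5 and the aryl ring and gives up C3. No hydrogen changes its carbon, and the methoxy group and the aryl ring stay as drawn. The carbon-oxygen double bond also stays a double bond as drawn.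

That settles the bonds, and the height of the barrier is the question left.

No structure was relaxed in a solvent: each number there rests on single points at the gas-phase geometries and is set against the gas phase; energies are electronic, at B3LYP-D3(BJ)/def2-SVP, the barrier counted from the minimum at the reactant end of the path; 0.5 kcal/mol or less counts as about the same.

In the calculation the cleavage of the ring has a barrier of 40.2 kcal/mol in the gas phase.

With the conductor-like model, acetonitrile lowers the barrier by 2.7 kcal/mol; toluene lowers it by 1.3 kcal/mol.

With SMD, acetonitrile lowers the barrier by 1.4 kcal/mol; toluene raises it by 0.2 kcal/mol: the second counts as about the same as in the gas phase.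

Between the conductor-like model and SMD the barrier differs most for toluene: by 1.5 kcal/mol, SMD's being the higher.

The charges are IAO charges.

The labelled atoms are the carbonyl carbon C1, the methylene carbons C3 and C5 and the aryl-bearing carbon C7; C3-C7 and C5-C1 break, and C3-C1 and C7-C5 rise to double bonds.

At the transition state the labelled atoms bear about as much charge, signs aside, as at the reactant end of the path.

Take 100 steps computed alike whose labelled atoms bear about as much charge, signs aside, at the transition state: acetonitrile in the conductor-like model lowers the barrier in 48 of them, leaves it about the same in 35 and raises it in 17; this step is among the 48 with the lower barrier; in SMD acetonitrile lowers this step's barrier.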